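`CC(=O)[N-:9][N+:2](C)=[CH2:1].N#CC[C:7]#[CH:5]>>CC(=O)[N:9]1[N:2](C)[CH2:1][C:7](CC#N)=[CH:5]1`

`CC(=O)[N-:9][N+:2](C)=[CH2:1].c1cc([C:7]#[CH:5])ccn1>>CC(=O)[N:9]1[N:2](C)[CH2:1][C:7](c2ccncc2)=[CH:5]1`

The pair shown is made of two reactions of a single class: each time, from left to right as drawn, a 1,3-dipolar cycloaddition of an azomethine imine to an alkyne.

The cyanomethyl member and the 4-pyridyl member share the same left-hand partner, the azomethine imine `CC(=O)[N-:9][N+:2](C)=[CH2:1]`, and each pairs it with a terminal alkyne in which C5 is the carbon bearing hydrogen and C7 the carbon bearing the substituent. In the azomethine imine, N9 carries a formal negative charge and an acetyl group, N2 carries a formal positive charge and a methyl group, and C1 is a methylene end double-bonded to N2. On the right-hand side of each reaction stands one molecule, with a five-membered ring of N9, N2, C1, C7 and C5, and neither nitrogen has a formal charge there. Two bonds form, the same in both members: C1-C7 and N9-C5. The drawing shows no bond broken outright. C1-N2 drops to a single bond, and C7-C5, a triple bond on the left-hand side, is a double bond in the ring on the right-hand side. The one group that is changed is the substituent on C7: a cyanomethyl group in the cyanomethyl member, attached through its methylene carbon, and a 4-pyridyl group in the 4-pyridyl member, attached through the ring carbon across from the pyridine nitrogen. This group is attached directly to C7, an atom whose bonds change, on both sides. On the left-hand side C7 is the inner alkyne carbon, and on the right-hand side it is the ring carbon bonded to C1 and C5.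

The four reaction energies are electronic energies, computed for the gas phase; the same structures, those optimised at B3LYP-D3(BJ)/def2-SVP, are used at both levels; reaction energies are ranked with their signs, the more negative being the lower, and not ranked at 1.0 kcal/mol or less apart; for both members the reaction energy is taken between the separate, relaxed molecules of the two sides, right-hand side less left-hand side.

At B3LYP/def2-SVP, -60.4 kcal/mol is computed as the reaction energy of the cyanomethyl member, -59.1 kcal/mol as that of the 4-pyridyl member; the difference comes to 1.3 kcal/mol, and the lower value belongs to the cyanomethyl member.

At B3LYP-D3(BJ)/def2-SVP the cyanomethyl member shows a reaction energy of -67.9 kcal/mol, the 4-pyridyl member one of -67.2 kcal/mol: too close to call, the difference being 0.7 kcal/mol.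

Run the 4-pyridyl member's reaction forwards and the cyanomethyl member's backwards, on paper: the energy of that exchange is the 4-pyridyl member's reaction energy less the cyanomethyl member's.

Putting B3LYP-D3(BJ)/def2-SVP in place of B3LYP/def2-SVP shifts the cyanomethyl member's reaction energy by -7.5 kcal/mol and the 4-pyridyl member's by -8.1 kcal/mol; with its sign, the difference is +1.3 kcal/mol before and +0.7 kcal/mol after the change, 0.6 kcal/mol apart.

From 257 reactions of this class 263 pairs were formed and counted: 0.6 kcal/mol is the median size of a difference's change, 7.6 kcal/mol that of a reaction energy's shift; in eight pairs out of ten the change is 0.9 kcal/mol or less; of 214 pairs with a lower member at B3LYP/def2-SVP, that member is still the lower at B3LYP-D3(BJ)/def2-SVP in 193, the other one in none, and the call is too close in 21; this pair is one of the pairs counted for the class.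

On a further pair from this class, take the difference as it stands at B3LYP/def2-SVP and use that value at B3LYP-D3(BJ)/def2-SVP: eight pairs out of ten stay within 0.9 kcal/mol; the lower member stays the lower in 193 of 214 pairs that can be ranked; a difference changes by 0.6 kcal/mol in the median, a reaction energy on its own shifts by 7.6 kcal/mol: at least twice as much; the 0.9 kcal/mol reflects how the differences scatter, not how accurate either level is.

Carried over unchanged, this pair's difference would be off by 0.6 kcal/mol, within the 0.9 kcal/mol allowed; at B3LYP/def2-SVP the lower reaction energy belongs to the cyanomethyl member; at B3LYP-D3(BJ)/def2-SVP the call is too close.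

How often such an estimate holds was counted on some computed cases of the class; for further cases it may hold less often.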